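`C[C:8]([CH3:6])=[CH:3][CH-:5][N+:10]#[C:2]c1cccc(Cl)c1`

C2 is bonded to a chlorophenyl ring and triply to N10, which bears the formal positive charge, and C5 beside N10 bears the formal negative charge. C5 is joined to C3, C3 is double-bonded to C8, and C8 carries two methyl groups, one of them C6 with H6 on it. The step as drawn is `C[C:8]([CH3:6])=[CH:3][CH-:5][N+:10]#[C:2]c1cccc(Cl)c1>>C[C:8](=[CH2:6])/[CH:3]=[CH:5]\[N:10]=[CH:2]\c1cccc(Cl)c1`. As drawn, from left to right, this step is a [1,6] shift of hydrogen from a methyl group, cis to the dipole on the far carbon of the vinyl group, to the nitrile carbon of a C-vinyl nitrile ylide, giving a 2-azatriene. H6-C2 forms and H6-C6 breaks. C6-C8 rises to a double bond, C3-C5 rises to a double bond, C8-C3 drops to a single bond, and C2-N10 drops to a double bond.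

What distances separate H6 from its two carbons at the transition state? The optimised saddle point has a single imaginary frequency of 1096i cm-1 and lengths of 1.43 Å for H6-C2 and 1.30 Å for H6-C6 at the transition state. Bond orders are Wiberg bond orders in the IAO basis and charges are IAO charges, at B3LYP-D3(BJ)/def2-SVP. How far has each bond travelled on the way from reactant to product? The migrating atom stands with an H6-C2 bond order of 0.39 at the transition state and an H6-C6 bond order of 0.54. In the calculation, H6-C2 has covered 42% of the way to its product bond order, and H6-C6 has covered 43% of the way to its product bond order. At the transition state, H6-C6 and H6-C2 are about equally far along, with a synchronicity of 0.99 at the transition state. What has the chain between C6 and N10 done by this point? The same structure shows a C6-C8 bond order of 1.24 at the transition state, a C3-C5 bond order of 1.30 and a C8-C3 bond order of 1.52. At the nitrogen end comes a C5-N10 bond order of 1.44. Where does this structure lie between the two ends of the path? The transition state is central, and along the path the bonds change in one stage.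

What happens to the charge at the hydrogen and at the atom that it meets on arrival? H6 has a charge of 0.14 e on H6 at the reactant end of the path and a charge of 0.13 e on H6 at the transition state. The receiving carbon has a charge of -0.07 e on C2 at the reactant end of the path and a charge of 0.01 e on C2 at the transition state.

How high is the climb to this saddle point, and where does the step end? The level is ωB97M-V/def2-TZVP//B3LYP-D3(BJ)/def2-SVP in the gas phase, the energies are given in free energy (low modes after Grimme, 1 atm) and a barrier is counted from the reactant at its lowest located minimum, unless something else is named. The climb comes out as a barrier of 14.7 kcal/mol above the reactant at its lowest located minimum, in free energy (low modes after Grimme, 1 atm) at ωB97M-V/def2-TZVP//B3LYP-D3(BJ)/def2-SVP in the gas phase. For the whole step, the calculation arrives at a reaction energy that comes to -25.2 kcal/mol between the reactant and the product, each at its lowest located minimum, in free energy (low modes after Grimme, 1 atm) at ωB97M-V/def2-TZVP//B3LYP-D3(BJ)/def2-SVP in the gas phase.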